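Read from the drawn structures, the diene `[CH2:8]=[CH:4][C:3](=[CH2:9])F` carries a fluorine on C3, one of its two inner carbons, while the other inner carbon, C4, bears only hydrogen. Its two ends, C8 and C9, are both methylene groups. The partner `O=C1[CH:6]=[CH:7]C(=O)C(Cl)=C1` is a six-membered ring with two carbonyl groups and two carbon-carbon double bonds. One of these double bonds carries a chlorine. The other, C7-C6, has a hydrogen on each carbon, and each of its carbons stands next to a carbonyl group; C7 is next to the carbonyl carbon that also adjoins the chlorine-bearing carbon.

The labelled reaction is `F[C:3]([CH:4]=[CH2:8])=[CH2:9].O=C1C=C(Cl)C(=O)[CH:7]=[CH:6]1>>O=C1C=C(Cl)C(=O)[C@@H:7]2[CH2:8][CH:4]=[C:3](F)[CH2:9][C@H:6]12`. Two bonds form, C8-C7 and C9-C6. C4-C3 rises to a double bond. C8-C4 drops to a single bond, and C3-C9 drops to a single bond. C7-C6 drops to a single bond as well. The product `O=C1C=C(Cl)C(=O)[C@@H:7]2[CH2:8][CH:4]=[C:3](F)[CH2:9][C@H:6]12` holds a new six-membered ring joined to the old one along C7-C6. At the saddle point the reacting atoms form a ring of six atoms, and the arrangement located is the exo one. The saddle point and the minima on both sides were optimised at B3LYP-D3(BJ)/def2-SVP, and every other level is a single point on those structures.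

How high is the barrier at the level of the geometries, and what number does each of the other levels put in its place? As a convention for the energies, barriers are counted from the separated molecules; unless something else is named they are given in electronic energy, in the gas phase, at B3LYP-D3(BJ)/def2-SVP.

For this step, keeping the structures of the saddle point and of the minima on both sides as B3LYP-D3(BJ)/def2-SVP gave them, the barrier in electronic energy above the separated molecules in the gas phase is 10.7 kcal/mol at B3LYP-D3(BJ)/def2-SVP, 13.6 kcal/mol at B3LYP-D3(BJ)/def2-TZVP, 14.2 kcal/mol at M06-2X/6-311+G(d,p), 13.3 kcal/mol at M06-2X/6-31G(d), 10.6 kcal/mol at PBE0-D3(BJ)/def2-TZVP and 17.1 kcal/mol at ωB97M-V/def2-TZVP.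

The reaction energies are a separate matter. At the level of the geometries the calculation yields a reaction energy in electronic energy between the separate, relaxed molecules of the two sides at B3LYP-D3(BJ)/def2-SVP in the gas phase that comes to -43.5 kcal/mol. With the second basis set it is a reaction energy in electronic energy between the separate, relaxed molecules of the two sides at B3LYP-D3(BJ)/def2-TZVP//B3LYP-D3(BJ)/def2-SVP in the gas phase that comes to -35.5 kcal/mol. The next level returns a reaction energy in electronic energy between the separate, relaxed molecules of the two sides at M06-2X/6-311+G(d,p)//B3LYP-D3(BJ)/def2-SVP in the gas phase that comes to -45.4 kcal/mol. Its companion has a reaction energy in electronic energy between the separate, relaxed molecules of the two sides at M06-2X/6-31G(d)//B3LYP-D3(BJ)/def2-SVP in the gas phase that comes to -48.7 kcal/mol. Then comes a reaction energy in electronic energy between the separate, relaxed molecules of the two sides at PBE0-D3(BJ)/def2-TZVP//B3LYP-D3(BJ)/def2-SVP in the gas phase that comes to -47.5 kcal/mol. The remaining level supplies a reaction energy in electronic energy between the separate, relaxed molecules of the two sides at ωB97M-V/def2-TZVP//B3LYP-D3(BJ)/def2-SVP in the gas phase that comes to -45.0 kcal/mol.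

What remains is the distance of each barrier from that of the geometries' own level, in the same order of levels. Set against B3LYP-D3(BJ)/def2-SVP, B3LYP-D3(BJ)/def2-TZVP//B3LYP-D3(BJ)/def2-SVP raises the barrier, counted from the separated molecules, by 3.0 kcal/mol, both in electronic energy in the gas phase. Set against B3LYP-D3(BJ)/def2-SVP, M06-2X/6-311+G(d,p)//B3LYP-D3(BJ)/def2-SVP raises the barrier, counted from the separated molecules, by 3.6 kcal/mol, both in electronic energy in the gas phase. Set against B3LYP-D3(BJ)/def2-SVP, M06-2X/6-31G(d)//B3LYP-D3(BJ)/def2-SVP raises the barrier, counted from the separated molecules, by 2.7 kcal/mol, both in electronic energy in the gas phase. Set against B3LYP-D3(BJ)/def2-SVP, PBE0-D3(BJ)/def2-TZVP//B3LYP-D3(BJ)/def2-SVP moves the barrier, counted from the separated molecules, by 0.0 kcal/mol, which counts as about the same, both in electronic energy in the gas phase. Set against B3LYP-D3(BJ)/def2-SVP, ωB97M-V/def2-TZVP//B3LYP-D3(BJ)/def2-SVP raises the barrier, counted from the separated molecules, by 6.4 kcal/mol, both in electronic energy in the gas phase.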